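Notes to self on the azide plus allyl ether step, `N#Cc1ccc([N:7]=[N+:4]=[N-:5])cc1.COC[CH:2]=[CH2:9]>>COC[C@@H:2]1[N:5]=[N:4][N:7](c2ccc(C#N)cc2)[CH2:9]1`. Reading the drawn structures: N7 carries the aryl ring with the cyano group opposite it, N4 is the central nitrogen with the formal positive charge, and N5 is the terminal nitrogen with the formal negative charge. On the alkene, C2 carries the methoxymethyl group and C9 is the plain methylene end. N7-C9 forms and N5-C2 forms, so the reacting atoms close a ring of five. C9-C2 drops to a single bond, and so does N7-N4.

What would one say with no computer at hand? The forecaster reasoned that the azide would have to bend and that the alkene would have to distort before either new bond pays back. It thought the cyano group should take only a small amount off the climb. For the reaction energy, the forecaster reasoned that two new sigma bonds would be bought with two pi bonds. It expected some stabilisation of the azide and of the aryl nitrogen to be given up along the way.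

Convention for everything below: barriers are counted from the separated molecules; unless something else is named they are given in electronic energy, in the gas phase, at ωB97M-V/def2-TZVP//B3LYP-D3(BJ)/def2-SVP. For this saddle point the calculation gives a barrier in electronic energy above the separated molecules at ωB97M-V/def2-TZVP//B3LYP-D3(BJ)/def2-SVP in the gas phase that comes to 17.3 kcal/mol. On the barrier: the blind forecast of 23.0 kcal/mol for the barrier in electronic energy above the separated molecules at ωB97M-V/def2-TZVP//B3LYP-D3(BJ)/def2-SVP in the gas phase came out 5.7 kcal/mol too high. For the energy of the whole step the calculation gives a reaction energy in electronic energy between the separate, relaxed molecules of the two sides at ωB97M-V/def2-TZVP//B3LYP-D3(BJ)/def2-SVP in the gas phase that comes to -33.6 kcal/mol. On the reaction energy: the blind forecast of -26.0 kcal/mol for the reaction energy in electronic energy between the separate, relaxed molecules of the two sides at ωB97M-V/def2-TZVP//B3LYP-D3(BJ)/def2-SVP in the gas phase came out 7.6 kcal/mol too high.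

Now the starting point of the count. The two partners form a complex, and from that zero the calculation gives a barrier in electronic energy above the complex of the two partners at ωB97M-V/def2-TZVP//B3LYP-D3(BJ)/def2-SVP in the gas phase that comes to 23.2 kcal/mol. At the level of the geometry itself, counted from the complex of the two partners the barrier in electronic energy at B3LYP-D3(BJ)/def2-SVP in the gas phase is 7.8 kcal/mol higher than counted from the separated molecules. The depth of the complex is no sharp number here: in a double-zeta basis close partners borrow each other's basis functions, and that lowers both the complex and the transition state by a few kcal/mol against the separated molecules.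

Next the level of theory, with the geometries kept fixed. According to the calculation, keeping the structures of the saddle point and of the minima on both sides as B3LYP-D3(BJ)/def2-SVP gave them, the barrier in electronic energy above the separated molecules in the gas phase is 11.2 kcal/mol at B3LYP-D3(BJ)/def2-SVP, 19.9 kcal/mol at M06-2X/def2-TZVP, 11.3 kcal/mol at PBE0-D3(BJ)/def2-SVP and 17.3 kcal/mol at ωB97M-V/def2-TZVP. As shifts against the geometry's own level: set against B3LYP-D3(BJ)/def2-SVP, M06-2X/def2-TZVP//B3LYP-D3(BJ)/def2-SVP raises the barrier, counted from the separated molecules, by 8.7 kcal/mol, both in electronic energy in the gas phase. For the other functional in the small basis, set against B3LYP-D3(BJ)/def2-SVP, PBE0-D3(BJ)/def2-SVP//B3LYP-D3(BJ)/def2-SVP moves the barrier, counted from the separated molecules, by 0.0 kcal/mol, which counts as about the same, both in electronic energy in the gas phase.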